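Reading `CC(C)/[CH:6]=[S+:3]/[O-:8].NC(=O)[CH:2]=[CH2:4]>>CC(C)[C@H:6]1[S:3][O:8][C@@H:2](C(N)=O)[CH2:4]1`, the bonds to make are C6-C4 and O8-C2. The step drawn here, read from left to right, is a 1,3-dipolar cycloaddition of a sulfine (a thiocarbonyl oxide) to an alkene. This sulfine has two forms, and this step starts from the one with the larger group on carbon across from the oxygen; its barrier and reaction energy count from that form alone. The sulfine is a chain of three atoms, C6, S3 and O8: C6 carries one hydrogen and an isopropyl group and is double-bonded to S3, S3 has the formal positive charge, and O8 has the formal negative charge. The alkene is acrylamide: C4 is its methylene end, and C2 carries one hydrogen and the carbamoyl group. C6-C4 joins the carbon of the sulfine to that methylene end, and O8-C2 joins the oxygen of the sulfine to the carbon with the carbamoyl group. Nothing is drawn as broken outright: C6-S3 drops to a single bond and C4-C2 drops to a single bond. The product is a neutral five-membered ring of C6, S3, O8, C2 and C4, and C6 and C2 are stereocentres in the drawing. At the saddle point the five reacting atoms form a ring. That saddle point is endo, with carbamoyl as the reference group, and s-cis, the carbonyl oxygen lying on the same side of its bond to C2 as the double bond C4-C2. Every structure stays as optimised in the gas phase; a solvent model changes the energy alone; each barrier stands above the separated molecules; every barrier here is an electronic energy at B3LYP-D3(BJ)/def2-SVP. In the gas phase this step's barrier is 2.3 kcal/mol; in a conductor-like polarizable continuum model of acetonitrile it is 6.1 kcal/mol, and the shift is +3.8 kcal/mol. Across the 492 steps counted in this class, the median of the shifts is +2.5 kcal/mol, and +1.2 kcal/mol to +3.6 kcal/mol is the span of eight in ten; this step belongs to those counted and lies above that span. With a further step of the class in view, the class's rule gives that step's barrier in the conductor-like model of acetonitrile as the one in the gas phase plus 2.5 kcal/mol; the margin that goes with the estimate is 1.3 kcal/mol, the farthest that the span runs from its median; no error of a continuum model is in that margin, only the spread of the shift; with 1.3 kcal/mol of margin on 2.5 kcal/mol, eight cases of ten share the sign of the shift, while its size runs from +1.2 kcal/mol to +3.6 kcal/mol. Worked through for this step, 2.3 kcal/mol plus 2.5 kcal/mol equals 4.8 kcal/mol, beside 6.1 kcal/mol computed in the conductor-like model of acetonitrile; the gap, 1.3 kcal/mol, lies inside the margin; with nothing added the gap would be 3.8 kcal/mol; a step past the span's end nearer the median may still be inside the margin, which goes by the longer side. The def2-SVP basis is too small for the bonds of oxidised sulfur. This step's gas-phase barrier is better taken from ωB97M-V/def2-TZVP, which on the same geometries gives 14.2 kcal/mol.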